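A: Start from `C[C:5](N[C@H:9](O)[CH:8]=O)=[O:6]`. C5 is the amide carbonyl carbon: it carries a methyl group, the double bond to O6 and the nitrogen. That nitrogen is bonded to C9, which bears a hydroxyl group and the formyl carbon C8.

B: And the product, `C[C@:5]1([O:6][CH:8]=O)N[C@@H:9]1O`?

A: There C5, the nitrogen and C9 make a three-membered ring as drawn. C5 keeps its methyl group, and O6 now carries the formyl group, so a formate ester hangs on C5.

B: Then which bonds have to change?

A: C9-C5 forms, which closes the small ring. C8-O6 forms, which hands the formyl group to oxygen. C9-C8 breaks. C5-O6 drops to a single bond.

B: So the formyl carbon leaves C9 and arrives at O6, while C9 takes hold of C5. How are the reacting atoms arranged at the saddle point?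

A: They form a ring of four atoms there: C5, O6, C8 and C9.

B: Now the energy. How high is the climb, and what does it depend on?

A: The convention comes before any figure: energies are given in electronic energy at B3LYP-D3(BJ)/def2-SVP in the gas phase, unless something else is named, and a barrier is counted from the minimum at the reactant end of the path. For the climb itself the calculation finds an 87.4 kcal/mol barrier in electronic energy above the minimum at the reactant end of the path at B3LYP-D3(BJ)/def2-SVP in the gas phase.

B: And the far side of the path?

A: The product end comes with a 29.1 kcal/mol reaction energy in electronic energy between the minima at the two ends of the path at B3LYP-D3(BJ)/def2-SVP in the gas phase.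

B: Those geometries belong to that level. What do the other levels say on the same structures? Take the nearest name to begin with, the one that leaves off the dispersion term.

A: The single points there yield an 88.4 kcal/mol barrier in electronic energy above the minimum at the reactant end of the path at B3LYP/def2-SVP//B3LYP-D3(BJ)/def2-SVP in the gas phase. Set against the geometry's own level, in electronic energy in the gas phase, the change from B3LYP-D3(BJ)/def2-SVP to B3LYP/def2-SVP//B3LYP-D3(BJ)/def2-SVP moves the barrier, counted from the minimum at the reactant end of the path, by 1.0 kcal/mol, which counts as about the same. The reaction energy is a 29.0 kcal/mol reaction energy in electronic energy between the minima at the two ends of the path at B3LYP/def2-SVP//B3LYP-D3(BJ)/def2-SVP in the gas phase.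

B: Next the two levels with the triple-zeta basis set.

A: One of them has an 83.4 kcal/mol barrier in electronic energy above the minimum at the reactant end of the path at M06-2X/def2-TZVP//B3LYP-D3(BJ)/def2-SVP in the gas phase. For the shift, in electronic energy in the gas phase, the change from B3LYP-D3(BJ)/def2-SVP to M06-2X/def2-TZVP//B3LYP-D3(BJ)/def2-SVP lowers the barrier, counted from the minimum at the reactant end of the path, by 4.0 kcal/mol. Between the two ends it puts a 23.0 kcal/mol reaction energy in electronic energy between the minima at the two ends of the path at M06-2X/def2-TZVP//B3LYP-D3(BJ)/def2-SVP in the gas phase.

B: And the remaining one?

A: Its single points come to an 86.0 kcal/mol barrier in electronic energy above the minimum at the reactant end of the path at ωB97M-V/def2-TZVP//B3LYP-D3(BJ)/def2-SVP in the gas phase, with a 25.9 kcal/mol reaction energy in electronic energy between the minima at the two ends of the path at ωB97M-V/def2-TZVP//B3LYP-D3(BJ)/def2-SVP in the gas phase.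

B: How does that barrier stand against the geometry's own level?

A: Here, in electronic energy in the gas phase, the change from B3LYP-D3(BJ)/def2-SVP to ωB97M-V/def2-TZVP//B3LYP-D3(BJ)/def2-SVP lowers the barrier, counted from the minimum at the reactant end of the path, by 1.4 kcal/mol.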